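Look at this step with me: `CCOc1cc[n:7]cc1.C1CC1[CH2:4][Cl:5]>>CCOc1cc[n+:7]([CH2:4]C2CC2)cc1.[Cl-:5]`. With these structures alone, the forecaster thought the ether oxygen para to N7 would raise the nucleophilicity of N7 and bring the barrier down somewhat. As drawn, from left to right, this step is a Menshutkin-type alkylation of an azine at nitrogen by an alkyl halide. Partner A is `CCOc1cc[n:7]cc1`, which bears N7, and partner B is `[Cl:5][CH2:4]C1CC1`, which bears C4 and Cl5. Read the drawing with me. Partner A bears its ethoxy group on the ring carbon para to N7. Partner B has a three-membered carbon ring. C4 is a methylene carbon joined to that ring and to Cl5. N7-C4 forms and C4-Cl5 breaks in the same step.

What would you make of partner B if you had only this drawing? The forecaster judged the small ring compact enough to leave the backside approach to C4 open. It reasoned that the bent ring bonds could offer a small help at the transition state without any ring opening. The forecaster thought chloride would be a moderate leaving group. It argued that a fairly strong carbon-chlorine bond would keep the barrier from coming out cheap. From all of this the forecaster guessed one value for the barrier.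

And the shape of the saddle point? The forecaster pictured C4-Cl5 stretched well beyond its equilibrium length. It expected N7-C4 to be still long at that point, with a good distance left to its final length. The forecaster concluded that a stretched leaving bond and a new bond not yet formed would place the transition state centrally on the path.

Now to the calculation, and to the path as a whole. The path runs in one stage. Before any energy, you need the convention. Energies are given in electronic energy at ωB97M-V/def2-TZVP//B3LYP-D3(BJ)/ma-def2-SVP (with p functions on hydrogen) in a conductor-like polarizable continuum model of acetonitrile, unless something else is named, and a barrier is counted from the complex of the two partners; the geometries were optimised in that medium too. How much does the continuum matter for the climb? Going from the gas phase to a conductor-like polarizable continuum model of acetonitrile at B3LYP-D3(BJ)/ma-def2-SVP (with p functions on hydrogen), both on the geometries optimised in a conductor-like polarizable continuum model of acetonitrile, in electronic energy, lowers the barrier, counted from the separated molecules, by 7.7 kcal/mol. And how high is the step? On the geometries optimised at B3LYP-D3(BJ)/ma-def2-SVP (with p functions on hydrogen), the saddle point's and those of the minima on both sides, the barrier in electronic energy above the complex of the two partners in a conductor-like polarizable continuum model of acetonitrile comes to 15.3 kcal/mol at B3LYP-D3(BJ)/ma-def2-SVP (with p functions on hydrogen), 17.1 kcal/mol at B3LYP-D3(BJ)/def2-TZVP, 22.2 kcal/mol at M06-2X/def2-TZVP, 22.7 kcal/mol at ωB97X-D/def2-TZVP and 22.2 kcal/mol at ωB97M-V/def2-TZVP. The blind forecast of 24.0 kcal/mol for the barrier in electronic energy above the complex of the two partners at ωB97M-V/def2-TZVP//B3LYP-D3(BJ)/ma-def2-SVP (with p functions on hydrogen) in a conductor-like polarizable continuum model of acetonitrile lies 1.8 kcal/mol over the calculated value and counts as a hit.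

Now the geometry at the saddle point, beginning with the bond that breaks. You start from a C4-Cl5 distance of 1.85 Å at the reactant end of the path and arrive at a C4-Cl5 distance of 2.40 Å at the transition state. The forecast of 2.40 Å for C4-Cl5 is exactly the calculated value and counts as a hit. Turn to the bond that forms. Next comes an N7-C4 distance of 1.48 Å at the product end of the path, and beside it stands an N7-C4 distance of 2.37 Å at the transition state. The forecast of 2.10 Å for N7-C4 is 0.27 Å shorter than the calculated value.

What about the charges and the bond orders? By bond order is meant the Wiberg bond order in the IAO basis, by charge the IAO charge, at B3LYP-D3(BJ)/ma-def2-SVP (with p functions on hydrogen). Look at the atom that leaves. Here you have a charge of -0.20 e on Cl5 at the reactant end of the path and a charge of -0.68 e on Cl5 at the transition state. On the attacking side sits a charge of -0.36 e on N7 at the reactant end of the path, and then a charge of -0.26 e on N7 at the transition state. Count it by partner. Partner A has given up 0.17 e of charge at the transition state, and partner B has taken up 0.17 e of charge at the transition state.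

What does the saddle point cost each partner in distortion? The electronic distortion energy of partner A at B3LYP-D3(BJ)/ma-def2-SVP (with p functions on hydrogen) in a conductor-like polarizable continuum model of acetonitrile, 1.0 kcal/mol, is smaller than that of partner B, 16.1 kcal/mol. Against that stands an electronic interaction energy of -6.5 kcal/mol between the two distorted partners at the transition state at B3LYP-D3(BJ)/ma-def2-SVP (with p functions on hydrogen) in a conductor-like polarizable continuum model of acetonitrile. And the frontier orbitals, which way do they lean? The gap from the HOMO of partner A to the LUMO of partner B at B3LYP-D3(BJ)/ma-def2-SVP (with p functions on hydrogen), 7.0 eV, and the gap from the HOMO of partner B to the LUMO of partner A at B3LYP-D3(BJ)/ma-def2-SVP (with p functions on hydrogen), 7.2 eV, are about the same.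

So how far have the bonds come? The saddle point shows N7-C4 with a bond order of 0.21 at the transition state and C4-Cl5 with a bond order of 0.42. N7-C4 has covered 22% of the way to its product bond order, and C4-Cl5 has covered 55% of the way to its product bond order. The two forming and breaking bonds have made 38% of their change in bond order on average, with a synchronicity of 0.58 at the transition state. Where does that leave the saddle point on the path? The blind forecast that the transition state would be central does not hold: the transition state is early.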